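The methoxy member is drawn as `CO[C:6]1=[CH:9][CH:4]=[CH:1]C1.FC(F)[CH:5]=[O:2]>>CO[C@@:6]12C[C@@H:1]([CH:4]=[CH:9]1)[O:2][C@H:5]2C(F)F`, and the methyl member as `C[C:6]1=[CH:9][CH:4]=[CH:1]C1.FC(F)[CH:5]=[O:2]>>C[C@:6]12C[C@H:1]([CH:4]=[CH:9]1)[O:2][C@@H:5]2C(F)F`. Both pair a five-membered ring with the aldehyde `[O:2]=[CH:5]C(F)F`, and the two differ in the group on C6 alone. C6 and C1 are the ends of the diene C6, C9, C4, C1, and a methylene carbon bridges them within the ring. The varied group therefore sits on an atom that gains a bond. The difluoromethyl group stands on C5, the aldehyde carbon that C6 meets. Two bonds form, C6-C5 and C1-O2, and they close a ring of six atoms through C9 and C4. In the drawn product, C9-C4 rises to a double bond, while C6-C9, C4-C1 and C5-O2 each drop to a single bond.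

The forecaster reasoned that the difluoromethyl group would make the carbonyl strongly electron-poor. A methoxy group on C6 should donate strongly through its lone pairs, while a methyl group should donate only weakly. The forecaster expected the methoxy diene to be the more reactive partner toward that carbonyl. It reasoned that pairing C6 with the carbonyl carbon C5 would waste part of this advantage. The forecaster concluded that the methoxy member would still have the lower barrier, by a margin that it named.

The setting, unless another is named: electronic energy, ωB97M-V/def2-TZVP//B3LYP-D3(BJ)/def2-SVP, the gas phase, with a barrier measured from the separated molecules. The direction of the effect: the blind forecast that the methoxy member would have the lower barrier does not hold: the barrier in electronic energy above the separated molecules at ωB97M-V/def2-TZVP//B3LYP-D3(BJ)/def2-SVP in the gas phase for the methyl member, 12.8 kcal/mol, is lower than that for the methoxy member, 15.6 kcal/mol. The blind forecast of 2.0 kcal/mol for the gap by which the methoxy member would lie below the other, both barriers taken in electronic energy above the separated molecules at ωB97M-V/def2-TZVP//B3LYP-D3(BJ)/def2-SVP in the gas phase, came out 4.8 kcal/mol too large. In the calculation, the barrier in electronic energy above the separated molecules at ωB97M-V/def2-TZVP//B3LYP-D3(BJ)/def2-SVP in the gas phase of the methoxy member lies 2.8 kcal/mol above that of the methyl member.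

Attention now moves to the transition states of the two members. Charges are IAO charges and bond orders are Wiberg bond orders in the IAO basis, at B3LYP-D3(BJ)/def2-SVP. The transition state is central in both members. The varied group stands on C6, and the next question concerns that atom. At C6, the charge on C6 at the transition state of the methoxy member, 0.20 e, is more positive than that at the transition state of the methyl member, 0.03 e. Across the forming C6-C5 bond stands a charge of 0.09 e on C5 at the transition state of the methoxy member, beside a charge of 0.11 e on C5 at the transition state of the methyl member. Across the two new bonds, the two members are about the same in the share of its change in bond order that C6-C5 has made, the share of its change in bond order that C1-O2 has made, the charge on C1 and the charge on O2, all at the transition state.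

The step ends at `CO[C@]12C=C[C@H](C1)O[C@H]2C(F)F` for the methoxy member and at `C[C@@]12C=C[C@@H](C1)O[C@@H]2C(F)F` for the methyl member. For these two products, the reaction energy in electronic energy between the separate, relaxed molecules of the two sides at ωB97M-V/def2-TZVP//B3LYP-D3(BJ)/def2-SVP in the gas phase for the methyl member, -18.6 kcal/mol, is lower than that for the methoxy member, -13.7 kcal/mol. For the two members once more, the barrier in electronic energy above the separated molecules at B3LYP-D3(BJ)/def2-SVP in the gas phase for the methyl member, 8.5 kcal/mol, is lower than that for the methoxy member, 10.9 kcal/mol.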